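Question: in the step `CC[CH:3]=[C:8]=O.CCC(C)=[C:5]=[O:7]>>CC/C(C)=[C:5]1/[C@@H:3](CC)[C:8](=O)[O:7]1`, which bonds change, and how high is the barrier?

The answer starts from the groups on and next to the reacting atoms. In ethylketene, `CC[CH:3]=[C:8]=O`, C3 carries a hydrogen and an ethyl group, and its double-bonded neighbour C8 carries the ketene oxygen, which has no label. In ethylmethylketene, `CCC(C)=[C:5]=[O:7]`, C5 stands between O7 and an unlabelled carbon that bears an ethyl group and a methyl group. C8 and C5 are therefore the central carbons of the two ketenes, each with two double bonds.

The product, `CC/C(C)=[C:5]1/[C@@H:3](CC)[C:8](=O)[O:7]1`, is a lactone. Its ring has four atoms. Going round it, one meets C5, C3, C8 and O7, with the carbonyl group on C8 and an exocyclic double bond on C5.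

Read atom by atom, the structures give the changes. C3 now has four single bonds, to its hydrogen, the ethyl group, C5 and C8, and it is a stereocentre as drawn. C8 keeps its carbonyl oxygen and takes on O7 as a second oxygen. C5 keeps its double bond to the carbon with the ethyl and methyl groups. O7 becomes the ring oxygen, singly bonded to C5 and C8. Each ketene thus gives up one of its two double bonds: ethylketene the carbon-carbon one, ethylmethylketene the carbon-oxygen one. The carbonyl group at C8 and the double bond at C5 are drawn the same on both sides of the arrow. What remains is the height of the barrier of this step.

Energies are electronic, at B3LYP-D3(BJ)/def2-SVP; the barrier is counted from the complex of the two partners; each number in a solvent rests on single points at the gas-phase geometries and is set against the gas phase; 0.5 kcal/mol or less counts as about the same. The calculation finds a barrier of 22.0 kcal/mol in the gas phase. In acetonitrile the conductor-like model lowers the barrier by 6.3 kcal/mol and SMD lowers it by 6.0 kcal/mol. In toluene the conductor-like model lowers the barrier by 3.2 kcal/mol and SMD lowers it by 2.5 kcal/mol. In the conductor-like model the barrier comes out 3.1 kcal/mol lower in acetonitrile than in toluene. Charges are IAO charges. The labelled atoms are C3 and C8, the carbon-carbon double bond of ethylketene, and C5 and O7, the carbon-oxygen double bond of ethylmethylketene: C3-C5 forms, C8-O7 forms, C3-C8 drops to a single bond and C5-O7 drops to a single bond. At the transition state the labelled atoms bear about as much charge, signs aside, as at the reactant end of the path. In every 100 steps computed alike whose labelled atoms bear about as much charge, signs aside, at the transition state, acetonitrile in the conductor-like model lowers the barrier in 55, raises it in 12 and leaves it about the same in 33: this step belongs to the 55 with the lower barrier; in SMD acetonitrile lowers this step's barrier.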